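The reacting end of `[C-:5]#[N+:4][CH2:1]CCCC` is compact. C1 is a methylene end that carries a butyl chain, and it is bonded to N4, which is triply bonded to the terminal atom C5. As drawn, N4 bears a formal positive charge and C5 a formal negative charge. The butyl chain stands on C1, and no other group sits on N4 or C5. In `CCCC[CH2:1][C:5]#[N:4]` the same chain and methylene end stand on C5, N4 is the terminal atom, and the formal charges are gone. As drawn, from left to right, this step is a rearrangement of an isocyanide to a nitrile. Two bonds change in the same step: C1-C5 forms and C1-N4 breaks.

From the structures one would expect the primary alkyl carbon to slide across the cyano unit as a roughly neutral fragment. It should not leave as a free cation or anion. The forecaster reasoned that C1 would have to turn its substituents while the cyano unit pivots, and that this motion would make for the barrier. The forecaster assumed that the drive toward the nitrile would do little to lower that barrier. Both partial bonds were expected to be stretched beyond normal single bond lengths at the transition state, with C1 slightly closer to N4 than to C5. The forecaster judged that C1-N4 would be further along than C1-C5, having lost more of its original character than C1-C5 had gained.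

How long do the two bonds become? The calculation starts from C1-N4 measuring 1.42 Å at the reactant end of the path, and the path closes with C1-C5 measuring 1.47 Å at the product end of the path. Between these ends lies a saddle point with a single imaginary frequency of 457i cm-1 and 1.82 Å for C1-C5 and 1.88 Å for C1-N4 at the transition state. On the forming bond, the forecast of 1.95 Å for C1-C5 came out 0.13 Å too long, which counts as a hit. The breaking bond comes next: the forecast of 1.85 Å for C1-N4 came out 0.03 Å too short, which counts as a hit. Even so, the guess that C1 would be slightly closer to N4 than to C5 did not hold, as C1-C5 is the shorter bond at the transition state.

Bond orders give a second measure of progress: bond orders are Wiberg bond orders in the IAO basis and charges are IAO charges, at B3LYP-D3(BJ)/def2-SVP. The optimised structure has a C1-C5 bond order of 0.53 at the transition state and a C1-N4 bond order of 0.44. C1-C5 has made 49% of its change in bond order, and C1-N4 has made 57% of its change in bond order. The two forming and breaking bonds have made 53% of their change in bond order on average, with a synchronicity of 0.92 at the transition state. The transition state is central, and the path has a single stage. On the relative progress of the two bonds, the blind forecast that C1-N4 would be further along than C1-C5 at the transition state has the numbers leaning in its favour: they put C1-N4 ahead in its change of bond order, though not by enough on every measure for a firm call.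

What remains is the height of the climb to this saddle point and the place where the step ends. What follows is free energy (low modes after Grimme, 1 M) at ωB97M-V/def2-TZVP on geometries from B3LYP-D3(BJ)/def2-SVP in the gas phase wherever nothing else is named, with each barrier counted from the minimum at the reactant end of the path. The barrier in free energy (low modes after Grimme, 1 M) above the minimum at the reactant end of the path in the gas phase, always with the saddle point and the minima on both sides as optimised at B3LYP-D3(BJ)/def2-SVP, comes to 41.6 kcal/mol at B3LYP-D3(BJ)/def2-SVP, 38.5 kcal/mol at B3LYP/6-31G(d), 38.2 kcal/mol at B3LYP-D3(BJ)/def2-TZVP, 38.3 kcal/mol at ωB97X-D/6-311+G(d,p) and 36.1 kcal/mol at ωB97M-V/def2-TZVP. The blind forecast of 39.0 kcal/mol for the barrier in free energy (low modes after Grimme, 1 M) above the minimum at the reactant end of the path at ωB97M-V/def2-TZVP//B3LYP-D3(BJ)/def2-SVP in the gas phase came out 2.9 kcal/mol too high. What does a surrounding medium do to this climb? Going from the gas phase to the SMD (solvation model based on density) continuum model of acetonitrile at B3LYP-D3(BJ)/def2-SVP, in electronic energy, moves the barrier, counted from the reactant at its lowest located minimum, by 0.3 kcal/mol, which counts as about the same. Going from the gas phase to the SMD (solvation model based on density) continuum model of toluene at B3LYP-D3(BJ)/def2-SVP, in electronic energy, moves the barrier, counted from the reactant at its lowest located minimum, by 0.2 kcal/mol, which counts as about the same. The step closes with a -20.3 kcal/mol reaction energy in free energy (low modes after Grimme, 1 M) between the minima at the two ends of the path at ωB97M-V/def2-TZVP//B3LYP-D3(BJ)/def2-SVP in the gas phase.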